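Student: What happens when these two molecules meet, and how high is the barrier?

Tutor: Let us begin with the drawing. Here is the reaction: `CC(=O)[C:3](C(C)=O)=[S+:6][O-:1].CC(=O)[C:5]#[CH:8]>>CC(=O)[C:3]1(C(C)=O)[S:6][O:1][CH:8]=[C:5]1C(C)=O`. Take the left-hand molecule, `CC(=O)[C:3](=[S+:6][O-:1])C(C)=O`. Its central carbon, C3, carries two acetyl groups and stands in a double bond to S6. S6 carries O1, and the drawing puts a formal positive charge on S6 and a formal negative charge on O1. The three atoms C3, S6 and O1 make a chain, with the charges on S6 and O1. The partner, `[CH:8]#[C:5]C(C)=O`, has a triple bond between C5 and C8: C5 carries one acetyl group and C8 carries a hydrogen.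

Now compare the right-hand side. Two bonds form: C3-C5 and O1-C8. They tie both ends of the chain to the two alkyne carbons, and a ring of five atoms results, made of C3, S6, O1, C8 and C5. C3 now holds its two acetyl groups, S6 and C5, and its bond to S6 drops to a single bond. C5-C8 is drawn as a double bond in the ring, and C5 keeps its acetyl group. The formal charges on S6 and O1 are gone from the drawing.

As drawn, from left to right, this step is a 1,3-dipolar cycloaddition of a sulfine (a thiocarbonyl oxide) to an alkyne.

Now we follow the calculation along the path, and two conventions come in here. Unless something else is named, barriers are counted from the complex of the two partners and given in electronic energy, in the gas phase, at B3LYP-D3(BJ)/def2-SVP. Bond orders are Wiberg bond orders in the IAO basis. The path has a single stage.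

Our guides are the two new bonds, C3-C5 and O1-C8. Where does the transition state lie? The transition state is reached at 30% of the stretch of the path in which the bonds change. Look at C3-C5 and O1-C8 at that point: the point at 30% of the stretch of the path in which the bonds change has an electronic energy at B3LYP-D3(BJ)/def2-SVP in the gas phase of 19.9 kcal/mol above the complex of the two partners, with 2.42 Å for C3-C5 (bond order 0.24), 1.93 Å for O1-C8 (0.41).

How high is this saddle point? The calculation gives a 19.9 kcal/mol barrier at B3LYP-D3(BJ)/def2-SVP in the gas phase, in electronic energy, above the complex of the two partners. Beside it stands a 28.8 kcal/mol barrier at ωB97M-V/def2-TZVP//B3LYP-D3(BJ)/def2-SVP in the gas phase, in electronic energy, above the complex of the two partners.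

How far on its way is the transition state? At the transition state the two forming bonds stand, on average, at 30% of their change in bond order; under 40% counts as early and over 60% as late, so it is early; the per cent of the stretch measures something else, the place on the way.

Then stay with the same two bonds, C3-C5 and O1-C8, and go on along the path: the point at 98% of the stretch of the path in which the bonds change has an electronic energy at B3LYP-D3(BJ)/def2-SVP in the gas phase of 42.1 kcal/mol below the complex of the two partners, with 1.53 Å for C3-C5 (bond order 0.96), 1.36 Å for O1-C8 (1.08). At 98% of that stretch the path is not yet at its end: the energy there lies 14.3 kcal/mol above the minimum at the product end of the path. The step comes with a -56.4 kcal/mol reaction energy at B3LYP-D3(BJ)/def2-SVP in the gas phase, in electronic energy, between the minima at the two ends of the path. A basis as small as def2-SVP describes oxidised sulfur poorly. On the same geometries the more reliable ωB97M-V/def2-TZVP gives this step a reaction energy of -49.4 kcal/mol.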